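Let us start with what is drawn on the board. The dipole is `CC(=O)[N-:2][N+:3](C)=[CH2:7]`: N2 carries the formal negative charge and an acetyl group, N3 carries the formal positive charge and a methyl group, and C7 is an unsubstituted methylene end. The alkene is `CO[CH:8]=[CH2:4]`: the methoxy group stands on C8, and C4 is the bare methylene end. In the product `CO[C@@H:8]1[N:2](C(C)=O)[N:3](C)[CH2:7][CH2:4]1` we see a five-membered ring. To get there, C7-C4 forms and N2-C8 forms, while C7-N3 drops to a single bond and C4-C8 drops to a single bond. The shape of the transition state is exo.

Before any number, we retell what a forecaster made of these drawings alone. The forecaster reasoned that the methoxy oxygen pushes electron density onto C4, and it reasoned that C7 is the dipole's most electrophilic site. The forecaster argued that the acetyl group on N2 makes the dipole a better partner for this alkene, so the barrier should be that of a matched cycloaddition, somewhat lowered. For the reaction energy, the forecaster expected a strongly downhill step from trading two pi bonds for two sigma bonds in an unstrained ring. It expected a small offset from giving up the delocalised dipole and from C8 becoming a saturated, acetal-like centre.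

Now we need an energy, and a convention comes with it: unless something else is named, an energy here is an electronic energy at ωB97M-V/def2-TZVP on geometries from B3LYP-D3(BJ)/def2-SVP in the gas phase, and a barrier is counted from the separated molecules. For our saddle point the calculation gives an 11.7 kcal/mol barrier in electronic energy above the separated molecules at ωB97M-V/def2-TZVP//B3LYP-D3(BJ)/def2-SVP in the gas phase. On the height of the climb, the blind forecast of 12.5 kcal/mol for the barrier in electronic energy above the separated molecules at ωB97M-V/def2-TZVP//B3LYP-D3(BJ)/def2-SVP in the gas phase came out 0.8 kcal/mol too high, which counts as a hit. The blind forecast of -38.0 kcal/mol for the reaction energy in electronic energy between the separate, relaxed molecules of the two sides at ωB97M-V/def2-TZVP//B3LYP-D3(BJ)/def2-SVP in the gas phase came out 13.6 kcal/mol too high.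

What else can this same saddle point be quoted as? We begin with the starting point of the count. The two partners form a complex on their way in, and from that zero we find a 12.6 kcal/mol barrier in electronic energy above the complex of the two partners at ωB97M-V/def2-TZVP//B3LYP-D3(BJ)/def2-SVP in the gas phase.

Next we keep the geometries and change the level: with the saddle point and the minima on both sides kept as optimised at B3LYP-D3(BJ)/def2-SVP, the barrier in electronic energy above the separated molecules in the gas phase comes to 5.4 kcal/mol at B3LYP-D3(BJ)/def2-SVP, 9.7 kcal/mol at B3LYP-D3(BJ)/def2-TZVP, 8.2 kcal/mol at ωB97X-D/def2-SVP, 12.0 kcal/mol at ωB97X-D/def2-TZVP and 11.7 kcal/mol at ωB97M-V/def2-TZVP. Each of these can be set against the geometry's own level. With the basis set changed alone, set against B3LYP-D3(BJ)/def2-SVP, B3LYP-D3(BJ)/def2-TZVP//B3LYP-D3(BJ)/def2-SVP raises the barrier, counted from the separated molecules, by 4.3 kcal/mol, both in electronic energy in the gas phase. With the functional changed alone, set against B3LYP-D3(BJ)/def2-SVP, ωB97X-D/def2-SVP//B3LYP-D3(BJ)/def2-SVP raises the barrier, counted from the separated molecules, by 2.7 kcal/mol, both in electronic energy in the gas phase. With both changed, set against B3LYP-D3(BJ)/def2-SVP, ωB97X-D/def2-TZVP//B3LYP-D3(BJ)/def2-SVP raises the barrier, counted from the separated molecules, by 6.6 kcal/mol, both in electronic energy in the gas phase.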